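Two bonds have to be made in `FC(F)(F)O[C:4](/[CH:7]=[CH:2]/CCCC[CH:5]=[CH2:9])=[CH2:8]>>FC(F)(F)O[C:4]1=[CH:7][C@H:2]2CCCC[C@@H:5]2[CH2:9][CH2:8]1`, C2-C5 and C8-C9, and no bond has to be broken outright. The rest of the change lies in bond order: C2-C7 drops to a single bond, C4-C8 drops to a single bond and C5-C9 drops to a single bond, while C7-C4 rises to a double bond.

Where do these atoms sit in the reactant? All of them lie on one open chain. C8 is a methylene end, double-bonded to C4. C4 carries the trifluoromethoxy group through its oxygen and is singly bonded to C7, and C7 is double-bonded to C2. These four carbons make up a diene. From C2 a tether of four methylene groups runs to C5, and C5 is double-bonded to the methylene end C9, which makes a terminal alkene.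

What rings does the product have? C2-C5 joins the two ends of the tether, so a ring closes: C2, the four methylene carbons and C5 make a six-membered carbocycle. C8-C9 closes a further ring, made up of C4, C7, C2, C5, C9 and C8, and this one is six-membered as well. The two rings share C2-C5, and each of C2 and C5 keeps one hydrogen. C7-C4 is the one double bond left in the product, and the trifluoromethoxy group stays on C4.

How many steps lie between the two structures? All six bond changes belong to one step, with one saddle point between the open chain and the bicycle. That saddle point has the trans shape.

How high is it?

Energies are electronic, at B3LYP-D3(BJ)/def2-SVP; the barrier is counted from the minimum at the reactant end of the path; each number in a solvent rests on single points at the gas-phase geometries and is set against the gas phase; 0.5 kcal/mol or less counts as about the same. The calculation finds a barrier of 16.6 kcal/mol in the gas phase.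

And how far does that figure shift from one setting to the next?

The conductor-like model lowers the barrier by 0.1 kcal/mol in acetonitrile and leaves it unchanged to the tenth of a kcal/mol in toluene: both count as about the same as in the gas phase. SMD lowers the barrier by 0.6 kcal/mol in acetonitrile and lowers it by 0.5 kcal/mol in toluene: the second counts as about the same as in the gas phase. Which of the two continuum models is used, the conductor-like one or SMD, moves the barrier by no more than 0.5 kcal/mol for either solvent.

Charges are IAO charges. The labelled atoms as drawn are the diene carbons C8, C4, C7 and C2 and the alkene carbons C5 and C9; at them C2-C5 and C8-C9 form, C2-C7, C4-C8 and C5-C9 drop to single bonds, and C7-C4 rises to a double bond. Signs aside, the labelled atoms bear about as much charge at the transition state as at the reactant end of the path. Take 100 steps computed alike whose labelled atoms bear about as much charge, signs aside, at the transition state: acetonitrile in the conductor-like model lowers the barrier in 46 of them, leaves it about the same in 36 and raises it in 18; this step is among the 36 with about the same barrier; in SMD acetonitrile lowers this step's barrier.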